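The bonds to be made and broken are named by the labels of the reaction as drawn, `CC/[N:2]=[N+:7](/C)[O-:1].CC(=O)[C:5]#[CH:4]>>CC[N:2]1[N:7](C)[O:1][C:5](C(C)=O)=[CH:4]1`. Two bonds form, N2-C4 and O1-C5, and no bond breaks outright. Two others change their drawn order: N2-N7 drops to a single bond, and C4-C5, a triple bond in the reactant, is a double bond in the product. N7-O1 is drawn as a single bond on both sides of the arrow.

Start with the partner that brings three reacting atoms, `CC/[N:2]=[N+:7](/C)[O-:1]`. N2 carries an ethyl group and is double-bonded to N7. N7 carries a methyl group and O1, and it bears the formal positive charge, while O1 bears the formal negative charge. The chain of O1, N7 and N2 has O1 and N2 as its two ends, with N7 between them. The other partner, `[CH:4]#[C:5]C(C)=O`, brings two carbons: C4 is the terminal alkyne carbon and carries a hydrogen, and C5 is the inner alkyne carbon and carries the acetyl group.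

Which end of the chain meets which carbon? The product as drawn settles this: N2 is bonded to C4, the carbon with the hydrogen, and O1 is bonded to C5, the carbon with the acetyl group. Reading round `CC[N:2]1[CH:4]=[C:5](C(C)=O)[O:1][N:7]1C`, the atoms N2, N7, O1, C5 and C4 close a five-membered ring. The ethyl group stays on N2, the methyl group stays on N7, and the acetyl group stays on C5. The only double bond of the ring is C4-C5, and the formal charges of the chain are gone. At the transition state the reacting atoms form a ring of five atoms.

Each number in a solvent rests on single points at the gas-phase geometries, in electronic energy at B3LYP-D3(BJ)/def2-SVP, and is set against the gas phase; the barrier is counted from the complex of the two partners; up to 0.5 kcal/mol counts as about the same. The calculation gives the step a barrier of 26.4 kcal/mol in the gas phase. In the conductor-like model acetonitrile raises the barrier by 0.1 kcal/mol and toluene raises it by 0.1 kcal/mol: both count as about the same as in the gas phase. In SMD acetonitrile lowers the barrier by 0.6 kcal/mol and toluene lowers it by 0.9 kcal/mol. Between the conductor-like model and SMD the barrier differs most for toluene: by 1.0 kcal/mol, SMD's being the lower. Charges are IAO charges. The labelled atoms are N2, N7 and O1 of the three-atom chain and the two alkyne carbons C4 and C5: at them N2-C4 and O1-C5 form, N2-N7 drops to a single bond, C4-C5 goes from a triple to a double bond, and N7-O1 is drawn single throughout. At the transition state the labelled atoms bear 0.30 e less charge, signs aside, than at the reactant end of the path. In every 100 steps computed alike whose labelled atoms bear over 0.10 e less charge, signs aside, at the transition state, acetonitrile in the conductor-like model lowers the barrier in 31, raises it in 33 and leaves it about the same in 36: this step belongs to the 36 with about the same barrier; in SMD acetonitrile lowers this step's barrier.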